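The question is what happens, bond by bond, in the step `O=C(c1cccc(Cl)c1)[N:6]1[CH:3]=[CH:4][CH2:8]1>>O=C(c1cccc(Cl)c1)/[N:6]=[CH:3]/[CH:4]=[CH2:8]`, how far its transition state has come, and what the step costs.

N6-C8 has to break, and the drawing shows no bond forming between atoms that were apart. In the drawn product, N6-C3 rises to a double bond, C4-C8 rises to a double bond, and C3-C4 drops to a single bond. The step drawn here, read from left to right, is a ring opening of N-acyl-2-azetines to N-acyl-1-azadienes.

The reactant holds a four-membered ring. Its members are N6, C3, C4 and C8, with the double bond between C3 and C4 and a methylene group at C8. N6 carries the acyl group, a carbonyl joined to a chlorophenyl ring, and that group stays on N6 in the product. The carbonyl carbon is thus bonded to one end of the breaking bond. The other end, C8, becomes the methylene end of an open chain that runs from N6 through C3 and C4.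

How long is the breaking bond at the transition state? The ring starts with N6-C8 measuring 1.48 Å at the reactant end of the path, and the optimised transition state has N6-C8 measuring 2.04 Å at the transition state. This structure is a saddle point with a single imaginary frequency of 651i cm-1.

In what comes next, by bond order is meant the Wiberg bond order in the IAO basis, by charge the IAO charge, at B3LYP-D3(BJ)/def2-SVP. How far has the breaking bond come, and what do its neighbours in the ring look like at this point? N6-C8 has made 46% of its change in bond order at the transition state, and the calculation finds a bond order of 0.57 for N6-C8. The neighbouring bonds show a bond order of 1.39 for N6-C3, a bond order of 1.33 for C4-C8 and a bond order of 1.52 for C3-C4. Where between reactant and product does this point lie? The transition state is central, and along the path the bonds change in one stage.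

Which end of the breaking bond takes up charge? The nitrogen end has N6 with a charge of -0.17 e at the reactant end of the path, then N6 with a charge of -0.25 e at the transition state. The carbon end has C8 with a charge of -0.12 e at the reactant end of the path, then C8 with a charge of -0.11 e at the transition state.

What does the step cost, and where does it end? Unless the sentence names something else, read every energy as electronic energy at ωB97M-V/def2-TZVP on geometries from B3LYP-D3(BJ)/def2-SVP in the gas phase and every barrier as measured from the reactant at its lowest located minimum. Opening the ring takes a barrier of 36.0 kcal/mol in electronic energy above the reactant at its lowest located minimum at ωB97M-V/def2-TZVP//B3LYP-D3(BJ)/def2-SVP in the gas phase. The open chain then stands at a reaction energy of -13.8 kcal/mol in electronic energy between the reactant and the product, each at its lowest located minimum at ωB97M-V/def2-TZVP//B3LYP-D3(BJ)/def2-SVP in the gas phase.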